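`FC(F)(F)[C:7](C(F)(F)F)=[O+:8][O-:5].CC[OH:6]`

The bonds to be made are C7-O6 and O5-H6, and the bond to be broken is O6-H6, in the reaction `FC(F)(F)[C:7](C(F)(F)F)=[O+:8][O-:5].CC[OH:6]>>CC[O:6][C:7](C(F)(F)F)(C(F)(F)F)[O:8][OH:5]`. The step drawn here, read from left to right, is an addition of the O-H bond of a single water or alcohol molecule across a carbonyl oxide, computed in the gas phase. On the left stands the carbonyl oxide `[O-:5][O+:8]=[C:7](C(F)(F)F)C(F)(F)F`, with a chain of three atoms, C7, O8 and O5, in which C7 is drawn double-bonded to O8 and O8 is singly bonded to the terminal O5. O8 carries a formal positive charge and O5 a formal negative charge. C7 bears two trifluoromethyl groups. Beside it stands ethanol, `CC[OH:6]`, whose hydroxyl oxygen O6 is joined to the ethyl group and to H6. On the right stands one molecule, `CC[O:6][C:7]([O:8][OH:5])(C(F)(F)F)C(F)(F)F`, which holds the atoms of both reactants. H6 passes from O6 to the terminal O5. C7-O8 drops to a single bond, and C7 now has four single bonds. O6 links C7 to the ethyl group as an ether oxygen, while O8 and O5 make up a hydroperoxy group on C7, with H6 at its end. Both formal charges are gone from the drawing of the product, which is a neutral molecule. The geometries come from B3LYP-D3(BJ)/def2-SVP and stay the same at both levels; reaction energies are differences between the separate, relaxed molecules of the two sides; electronic energies in the gas phase are used throughout. The reaction energy of this step is -55.4 kcal/mol at B3LYP/def2-SVP, -60.4 kcal/mol at B3LYP-D3(BJ)/def2-SVP: the reaction energy shifts by -5.0 kcal/mol. Within the class, over 124 counted steps, the median shift is -4.9 kcal/mol and eight of ten fall between -6.9 kcal/mol and -2.9 kcal/mol; this step is among those counted and lies inside that span. For a further step of this class, take 4.9 kcal/mol off its reaction energy at B3LYP/def2-SVP to estimate the one at B3LYP-D3(BJ)/def2-SVP; 2.0 kcal/mol is the margin, as far as that span reaches from the median; what the margin covers is the shift's spread among the counted steps, not the error of either level. Applied to this step, the rule turns -55.4 kcal/mol into -60.3 kcal/mol (less 4.9 kcal/mol); the value computed at B3LYP-D3(BJ)/def2-SVP is -60.4 kcal/mol; the difference, 0.1 kcal/mol, is inside the margin; if the 4.9 kcal/mol is left out, the gap comes to 5.0 kcal/mol.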